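Question: for the addition of `C=CC[N+:8](=[CH2:6])[O-:3]` to `[CH2:9]=[C:2](C)OC`, how high is the barrier at each of the levels applied to the optimised structures, and how far does each of the other levels differ from the geometry's own?

Answer. The bonds to be made are C6-C9, which forms between the two methylene carbons, and O3-C2, which forms between the oxide oxygen and the carbon that carries the methyl and methoxy groups. No bond is broken outright. C6-N8 drops to a single bond, and C9-C2 drops to a single bond as well. The labelled reaction is `C=CC[N+:8](=[CH2:6])[O-:3].CO[C:2](C)=[CH2:9]>>C=CC[N:8]1[CH2:6][CH2:9][C@@:2](C)(OC)[O:3]1`. In the starting material N8 bears a formal positive charge and O3 a formal negative one; in the product `C=CC[N:8]1[CH2:6][CH2:9][C@@:2](C)(OC)[O:3]1` both atoms are neutral. The allyl group stays on N8 throughout and takes no part in the bond changes. C2 becomes a stereocentre bonded to two oxygen atoms, O3 and the methoxy oxygen. At the saddle point the reacting atoms C6, N8, O3, C2 and C9 form a ring of five atoms, and the approach is endo. Endo and exo go by the alkene's methyl group here, and not by its ether group.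

The saddle point and the minima on both sides were optimised at B3LYP-D3(BJ)/def2-SVP, and every other level enters as a single point on those structures. Three things are open. How high is the barrier at the geometry's own level? What do the other two levels make of it? Which way, and by how much, does each of them differ from the first?

The convention comes ahead of any energy: the level is B3LYP-D3(BJ)/def2-SVP in the gas phase and the energies are given in electronic energy, unless something else is named; a barrier is counted from the separated molecules.

For the barriers, the barrier in electronic energy above the separated molecules in the gas phase, always with the saddle point and the minima on both sides as optimised at B3LYP-D3(BJ)/def2-SVP, comes to 7.9 kcal/mol at B3LYP-D3(BJ)/def2-SVP, 13.0 kcal/mol at B3LYP-D3(BJ)/def2-TZVP and 7.3 kcal/mol at PBE0-D3(BJ)/def2-SVP.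

The reaction energies are taken in the same order of levels. The geometry's own level yields a -35.1 kcal/mol reaction energy in electronic energy between the separate, relaxed molecules of the two sides at B3LYP-D3(BJ)/def2-SVP in the gas phase. The second level has a -27.0 kcal/mol reaction energy in electronic energy between the separate, relaxed molecules of the two sides at B3LYP-D3(BJ)/def2-TZVP//B3LYP-D3(BJ)/def2-SVP in the gas phase. With the third level comes a -42.1 kcal/mol reaction energy in electronic energy between the separate, relaxed molecules of the two sides at PBE0-D3(BJ)/def2-SVP//B3LYP-D3(BJ)/def2-SVP in the gas phase.

Now the shifts of the barrier. For the second level, set against B3LYP-D3(BJ)/def2-SVP, B3LYP-D3(BJ)/def2-TZVP//B3LYP-D3(BJ)/def2-SVP raises the barrier, counted from the separated molecules, by 5.0 kcal/mol, both in electronic energy in the gas phase. For the third, set against B3LYP-D3(BJ)/def2-SVP, PBE0-D3(BJ)/def2-SVP//B3LYP-D3(BJ)/def2-SVP moves the barrier, counted from the separated molecules, by 0.6 kcal/mol, which counts as about the same, both in electronic energy in the gas phase. Outside that comparison, ωB97M-V/def2-TZVP, which benchmarks usually find more accurate, gives this step a barrier of 13.5 kcal/mol and a reaction energy of -38.7 kcal/mol on the same geometries.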